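Which groups sit on or next to the reacting atoms of this step, `CCOc1cccc(-[c:6]2[n:4][s:8][c:7](=O)[o:2]2)c1>>CCOc1cccc([C:6]#[N+:4][S-:8])c1.O=[C:7]=[O:2]`? C6 carries a benzene ring, joined through a single bond, and that ring bears an ethoxy group meta to the point of attachment. C7 carries a carbonyl oxygen outside the ring, an oxygen without a label. N4, S8 and O2 carry no substituent: each has just its two neighbours in the ring. No hydrogen stands on any of these five ring atoms.

The step drawn here, read from left to right, is a loss of carbon dioxide from a 1,3,4-oxathiazol-2-one to a nitrile sulfide.

What is the starting molecule? `CCOc1cccc(-[c:6]2[n:4][s:8][c:7](=O)[o:2]2)c1` holds a five-membered ring with three heteroatoms. The ring runs C6, N4, S8, C7, O2 and back to C6, so C6 stands between nitrogen and oxygen, and C7 between sulfur and oxygen. As drawn, it carries no formal charges.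

What are the two products? `CCOc1cccc([C:6]#[N+:4][S-:8])c1` is the nitrile sulfide. C6 still bears the benzene ring with its ethoxy group and is drawn with a triple bond to N4. N4 carries a formal positive charge, and S8, at the end of the chain, a formal negative charge. `O=[C:7]=[O:2]` is carbon dioxide, made up of C7, O2 and the carbonyl oxygen.

Which bonds break? There are two, C6-O2 and S8-C7. Both are ring bonds, and with both gone the ring has come apart into two fragments: one holds C6, N4 and S8, the other C7, O2 and the carbonyl oxygen. No new bond forms between atoms that were unconnected in the reactant. C6 goes from three neighbours to two, C7 from three to two, and S8 from two to one.

Which bonds change without breaking? C7-O2 rises to a double bond: it is single in the ring and double in carbon dioxide. C6-N4 is drawn as the triple bond of the nitrile sulfide. The link between nitrogen and sulfur stays in place from reactant to product.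

How high is the climb from the reactant to the two products, how far have the two breaking bonds come at the saddle point, and where does this step stand among its like?

At B3LYP-D3(BJ)/def2-SVP in the gas phase: electronic energies, counted from the minimum at the reactant end of the path; a bond's progress is the share made of its change in Wiberg bond order between the path's two ends. The barrier comes to 32.9 kcal/mol, the reaction energy to +7.8 kcal/mol. The saddle point has C6-O2 at 2.06 Å (bond order 0.27) and S8-C7 at 2.16 Å (bond order 0.55). The 44 steps of its class, computed alike, have a median of 62% for how far the two breaking bonds have come at the saddle point, and eight of ten lie between 61% and 63%; here it is 61% on the mean: this step lies at the lower edge of that span. Halved at the median of their reaction energies, +8.6 kcal/mol, these steps show a median of 62% at the saddle points of the less uphill half and of 62% in the other half: in this class the two halves do not part clearly; this step is of the less uphill half. Its class beside two others computed alike, in the order of their median reaction energies; each gives that median and the median of how far the bonds have come at the saddle points: 149 steps of the kind a 1,3-dipolar cycloaddition of a nitrile imine to an alkyne: -107.9 kcal/mol, 15%; 299 steps of the kind a 1,3-dipolar cycloaddition of a sulfine (a thiocarbonyl oxide) to an alkene: -30.6 kcal/mol, 37%; this step's own class, 44 steps: +8.6 kcal/mol, 62%. In 100 of every 100 steps of this step's class the bond that stands in C6-O2's place is further along at the saddle point than the one in S8-C7's, in 0 the other way round; in 0 the two are level or no call can be made; in this step C6-O2 is the further along. This step's barrier is better taken from ωB97M-V/def2-TZVP, which on the same geometries gives 40.1 kcal/mol. ωB97M-V/def2-TZVP also gives this step a reaction energy of +16.8 kcal/mol, though it may overshoot there. At ωB97M-V/def2-TZVP the median reaction energy for this step's class would be about +18 kcal/mol in place of +8.6 kcal/mol. At ωB97M-V/def2-TZVP the median reaction energy for the 1,3-dipolar cycloaddition of a sulfine to an alkene would be about -27 kcal/mol in place of -30.6 kcal/mol.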